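`CC(C)(C)[C:6](=O)[O:8]/[C:3](C)=[N:7]/C`

Start with the groups, everyone: a tert-butyl group sits on C6, and a methyl group sits on each of C3 and N7, in the step drawn as `CC(C)(C)[C:6](=O)[O:8]/[C:3](C)=[N:7]/C>>CC(C)(C)[C:6](=O)[N:7](C)[C:3](C)=[O:8]`.

As drawn, from left to right, this step is a Mumm rearrangement.

What is the molecule on the left? You have one open chain in which C6 carries a carbonyl oxygen and a single bond to O8, O8 has a single bond to C3, and C3 is double-bonded to N7. And the molecule on the right? It is an imide, with N7 bonded to both carbonyl carbons, C6 and C3. You can count the atoms on the two sides and find the same ones, so the right-hand molecule is an isomer of the left-hand one.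

Which bond is new on the right? N7-C6 forms. Which bond is gone? O8-C6 breaks. Bonds drawn on both sides change as well: C3-O8 rises to a double bond, and C3-N7 drops to a single bond. What has become of O8? On the left it is the link between C6 and C3; on the right it is the carbonyl oxygen of C3. With its methyl group, that carbonyl makes an acetyl group on N7, and C6 with its tert-butyl group makes a pivaloyl group on the same nitrogen.

A reaction energy here is the product side's energy less the reactant side's, taken between the reactant and the product, each at its lowest located minimum; in this class one molecule becomes another; a single level serves throughout, B3LYP-D3(BJ)/def2-SVP in the gas phase, for geometries and harmonic frequencies too. This step's reaction energy is -11.9 kcal/mol in electronic energy and -10.9 kcal/mol with zero-point energy: a correction of +1.0 kcal/mol. Every vibration keeps some energy even at absolute zero, its zero-point energy; no molecule is gained or lost here, so the correction reflects stiffer or softer vibrations, not more or fewer of them. Over 14,077 computed steps of every class in which one molecule becomes another (up to 26 non-hydrogen atoms), the median of the corrections is 0.0 kcal/mol and four in five fall between -0.9 kcal/mol and +1.8 kcal/mol; so a step of no known class is estimated by its electronic reaction energy unchanged, with 1.8 kcal/mol as the margin. For the 147 steps counted in this class alone the correction has a median of +0.9 kcal/mol and spans +0.4 kcal/mol to +1.1 kcal/mol in four cases of five; the step told here stands inside that range. The reaction energy with zero-point energy of a further step of this class is estimated by its electronic reaction energy plus 0.9 kcal/mol, the margin being 0.5 kcal/mol, that range's farthest reach from its median; a margin here is on the correction alone, not on the reaction energy's own accuracy. This step by the coarser rule: -11.9 kcal/mol unchanged, against -10.9 kcal/mol from the calculation, a gap of 1.0 kcal/mol, inside that rule's margin of 1.8 kcal/mol. By the class's median, -11.9 kcal/mol plus 0.9 kcal/mol, the estimate for this step is -11.0 kcal/mol: a gap of 0.1 kcal/mol to the computed -10.9 kcal/mol, inside the class's margin of 0.5 kcal/mol; here the class's rule comes nearer.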